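In `COc1ccc([C:5]#[N+:3][N-:6]C)cc1.Br[C:1]#[CH:2]>>COc1ccc(-[c:5]2[n:3][n:6](C)[c:1](Br)[cH:2]2)cc1` the bonds to be made are C5-C2 and N6-C1; no bond breaks outright, and N3-N6, C5-N3 and C2-C1 remain between the same atoms. The step drawn here, read from left to right, is a 1,3-dipolar cycloaddition of a nitrile imine to an alkyne. The nitrile imine is `C[N-:6][N+:3]#[C:5]c1ccc(OC)cc1`, and its reacting chain runs through C5, N3 and N6. As drawn, C5 is a carbon joined by a triple bond to N3, which carries a formal positive charge. N3 is joined by a single bond to N6, which carries a formal negative charge. Beyond this chain, C5 bears a benzene ring with a methoxy group para to C5, and N6 bears a methyl group. The central atom, N3, bears no group at all. The alkyne is `[CH:2]#[C:1]Br`, bromoacetylene, with a triple bond drawn between C1 and C2. C1 bears a bromine atom and C2 bears a hydrogen atom, so the two ends of the alkyne differ.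

The two ends of the chain meet the two alkyne carbons in a definite pairing: C5 joins C2, and N6 joins C1. The product is `COc1ccc(-[c:5]2[cH:2][c:1](Br)[n:6](C)[n:3]2)cc1`, a pyrazole, whose five-membered ring reads C5, N3, N6, C1, C2 and back to C5. Two of its ring atoms are nitrogen and three are carbon, and the drawing carries no formal charges. Every group of the two partners is still present in this ring. The benzene ring with its methoxy group stands on C5, the methyl group on N6 and the bromine atom on C1, so the methyl group and the bromine atom lie on neighbouring ring atoms. C2 carries its hydrogen atom and lies between C5 and C1, while N3 lies between C5 and N6 and has no substituent. At the saddle point, C5, N3, N6, C1 and C2 form a ring of five atoms. A path traced from that saddle point down to both ends links the complex of the two partners to the pyrazole.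

At B3LYP-D3(BJ)/def2-SVP in the gas phase: electronic energies, counted from the complex of the two partners; a bond's progress is the share made of its change in Wiberg bond order between the path's two ends. 6.9 kcal/mol up to the saddle point, -112.4 kcal/mol from end to end of the path. The saddle point in numbers: C5-C2 2.42 Å (bond order 0.19) and N6-C1 2.44 Å (bond order 0.17). The 149 steps of its class, computed alike, have a median of 15% for how far the two forming bonds have come at the saddle point, and eight of ten lie between 13% and 17%; here it is 14% on the mean: this step lies at the lower edge of that span, within a point of its end. Of these steps the half with a reaction energy of -107.9 kcal/mol or under has its saddle points at a median of 14%, the other half at 16%: 2 points apart, the more downhill half the less far along, but step by step the tie is weak (a correlation of +0.44 between reaction energy and progress; under +0.50): in this class the two halves do not part clearly; this step is of the more downhill half. Its class beside two others computed alike, in the order of their median reaction energies; each gives that median and the median of how far the bonds have come at the saddle points: this step's class, 149 steps: -107.9 kcal/mol, 15%; a 1,3-dipolar cycloaddition of an azimine to an alkene, 45 steps: -26.9 kcal/mol, 39%; a loss of dihydrogen from a five-membered ring (a 1,4-elimination across the ring), 128 steps: +10.1 kcal/mol, 47%. Eight of ten or more of the steps of this step's class keep within 2 points of its median; allow for as much on a next step of the class.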